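`C[C:4]#[N+:5][CH2-:6].C[C:2](C(F)(F)F)=[CH2:9]`

Let us begin with what stays the same in both reactions. The partner `[CH2-:6][N+:5]#[C:4]C` is on the board each time, with C4 and C6 as its two reacting ends. The other molecule offers a carbon-carbon double bond, C2-C9, with a methyl group on C2. Here is the trifluoromethyl case as drawn: `C[C:4]#[N+:5][CH2-:6].C[C:2](C(F)(F)F)=[CH2:9]>>C[C:4]1=[N:5][CH2:6][CH2:9][C@:2]1(C)C(F)(F)F`. C4 meets C2 and C6 meets C9, so two bonds form, C4-C2 and C6-C9, and C2-C9 drops to a single bond. The product holds a five-membered ring with a carbon-nitrogen double bond in it.

The one thing we change is the second group on C2: trifluoromethyl in `[CH2:9]=[C:2](C)C(F)(F)F`, acetyl in `[CH2:9]=[C:2](C)C(C)=O`. That group sits directly on a reacting atom, one of the four carbons that take part in the new bonds. So we have questions for the board. How high is the barrier in each member? How far has the bond at C2 come in each transition state? What about C6-C9, at the other end of the double bond? And what charge sits on C4, the atom that meets C2?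

Now the energies. Energies are given in electronic energy at ωB97M-V/def2-TZVP//B3LYP-D3(BJ)/def2-SVP in the gas phase, unless something else is named, and a barrier is counted from the separated molecules. In the calculation, going from the acetyl member to the trifluoromethyl member raises the barrier in electronic energy above the separated molecules at ωB97M-V/def2-TZVP//B3LYP-D3(BJ)/def2-SVP in the gas phase by 2.6 kcal/mol, from 0.0 kcal/mol to 2.6 kcal/mol. Beside that pair we set a second one from the computed barriers: the barrier in electronic energy above the separated molecules at B3LYP-D3(BJ)/def2-SVP in the gas phase for the trifluoromethyl member, -0.6 kcal/mol, is higher than that for the acetyl member, -3.6 kcal/mol.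

Let us put the two transition states side by side. The acetyl member's transition state is s-trans: its carbonyl oxygen lies on the side of its bond to C2 away from the double bond C2-C9. The charges are IAO charges and the bond orders are of Wiberg's kind, in the IAO basis, at B3LYP-D3(BJ)/def2-SVP. In the computed structures, the transition state is early in both members.

The bond that ends on the changed carbon is C4-C2, and we take it up now. How far has it come? The share of its change in bond order that C4-C2 has made at the transition state of the acetyl member, 14%, is smaller than that at the transition state of the trifluoromethyl member, 20%. Within the trifluoromethyl member we can set the two new bonds against each other: C6-C9 and C4-C2 are about equally far along at the transition state of the trifluoromethyl member. Next we look across both members at the other reacting positions. The two members are about the same in the share of its change in bond order that C6-C9 has made, the charge on C6, the charge on C2 and the charge on C9, all at the transition state.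

Where does the step end? Computed through to the product, the reaction energy in electronic energy between the separate, relaxed molecules of the two sides at ωB97M-V/def2-TZVP//B3LYP-D3(BJ)/def2-SVP in the gas phase for the trifluoromethyl member, -79.1 kcal/mol, is lower than that for the acetyl member, -75.5 kcal/mol.

We come back to C4, the atom that meets C2. What charge does it carry in each member? The charge on C4 at the transition state of the trifluoromethyl member, 0.06 e, is more negative than that at the transition state of the acetyl member, 0.10 e. Does the barrier go along with the charge on C4 here?

In this pair the lower barrier in electronic energy above the separated molecules at ωB97M-V/def2-TZVP//B3LYP-D3(BJ)/def2-SVP in the gas phase goes with the more positive charge on C4 at the transition state.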